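The ring in which the bonds change, at the endo saddle point of `C[C:1]1=[CH:3]C[CH:5]=[CH:7]1.C1COC([CH:4]=[O:6])O1>>C[C:1]1=[CH:7][C@@H:5]2C[C@H:3]1[C@H:4](C1OCCO1)[O:6]2`, holds six reacting atoms: C3, C1, C7, C5, O6 and C4.

The step drawn here, read from left to right, is a hetero-Diels-Alder reaction of a diene with a heterodienophile.

Which end joins which? The five-membered carbon ring of `C[C:1]1=[CH:3]C[CH:5]=[CH:7]1` carries a methyl group on C1 and has a methylene group between C3 and C5. The aldehyde `[O:6]=[CH:4]C1OCCO1` carries a dioxolane ring on C4. The two ends of the diene, C3 and C5, meet the two ends of the carbon-oxygen double bond, C4 and O6. The new bond C3-C4 forms, and the new bond C5-O6 forms. C1-C7 rises to a double bond, while C3-C1, C7-C5 and C4-O6 each drop to a single bond.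

On what structures do the energies rest? The saddle point and the minima on both sides were optimised at B3LYP-D3(BJ)/def2-SVP.

How high is the barrier at the level of those structures? Unless something else is named, barriers are counted from the separated molecules and given in electronic energy, in the gas phase, at B3LYP-D3(BJ)/def2-SVP. The calculation gives a barrier of 7.1 kcal/mol above the separated molecules, in electronic energy at B3LYP-D3(BJ)/def2-SVP in the gas phase.

What do the other levels give for this barrier? Each of them is a single-point energy on the optimised structures. The first single point brings a barrier of 12.2 kcal/mol above the separated molecules, in electronic energy at ωB97M-V/def2-TZVP//B3LYP-D3(BJ)/def2-SVP in the gas phase. The next brings a barrier of 14.7 kcal/mol above the separated molecules, in electronic energy at ωB97X-D/def2-TZVP//B3LYP-D3(BJ)/def2-SVP in the gas phase. A third single point comes to a barrier of 12.4 kcal/mol above the separated molecules, in electronic energy at ωB97X-D/6-311+G(d,p)//B3LYP-D3(BJ)/def2-SVP in the gas phase.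

Where does the product lie against the reactants? The level of the geometry returns a reaction energy that comes to -17.2 kcal/mol between the separate, relaxed molecules of the two sides, in electronic energy at B3LYP-D3(BJ)/def2-SVP in the gas phase. The first of the single points yields a reaction energy that comes to -17.7 kcal/mol between the separate, relaxed molecules of the two sides, in electronic energy at ωB97M-V/def2-TZVP//B3LYP-D3(BJ)/def2-SVP in the gas phase. The next yields a reaction energy that comes to -14.4 kcal/mol between the separate, relaxed molecules of the two sides, in electronic energy at ωB97X-D/def2-TZVP//B3LYP-D3(BJ)/def2-SVP in the gas phase. The third comes to a reaction energy that comes to -16.1 kcal/mol between the separate, relaxed molecules of the two sides, in electronic energy at ωB97X-D/6-311+G(d,p)//B3LYP-D3(BJ)/def2-SVP in the gas phase.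

How large is each shift of the barrier against the level of the geometry? Taking the levels in the same order, set against B3LYP-D3(BJ)/def2-SVP, ωB97M-V/def2-TZVP//B3LYP-D3(BJ)/def2-SVP raises the barrier, counted from the separated molecules, by 5.1 kcal/mol; both barriers are in electronic energy in the gas phase. Next, set against B3LYP-D3(BJ)/def2-SVP, ωB97X-D/def2-TZVP//B3LYP-D3(BJ)/def2-SVP raises the barrier, counted from the separated molecules, by 7.6 kcal/mol; both barriers are in electronic energy in the gas phase. Finally, set against B3LYP-D3(BJ)/def2-SVP, ωB97X-D/6-311+G(d,p)//B3LYP-D3(BJ)/def2-SVP raises the barrier, counted from the separated molecules, by 5.3 kcal/mol; both barriers are in electronic energy in the gas phase.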